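Student: What happens in this step, and how high is its barrier? `c1cc([C@]2(C[C@H](C2)[N:6](CCC[CH2:1][Br:3])Cc2nc(O)[nH]n2)CO[C@@H](c2cc(C(F)(F)F)cc(C(F)(F)F)c2)C)ccc1>>c1ccccc1[C@]1(CO[C@@H](c2cc(C(F)(F)F)cc(c2)C(F)(F)F)C)C[C@@H](C1)[N+:6]1(CCC[CH2:1]1)Cc1n[nH]c(n1)O.[Br-:3]`

Tutor: Begin with the groups around the reacting atoms in the drawn reactant. N6 bears three carbon substituents. One is a cyclobutane carbon, one is a methylene linked to a triazole ring, and the third is an unbranched chain of four carbons. C1 is the terminal methylene of that chain, so it carries two hydrogens, Br3 and the rest of the chain. In the product, the nitrogen and the four chain carbons make a five-membered ring. N6 bears a formal positive charge there, and bromide stands as a separate ion. So N6-C1 forms and C1-Br3 breaks. What happens here is a displacement of bromide by an amine of the same chain, which closes a ring.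

That leaves some open questions. How long are these two bonds at the transition state, how large is the barrier, and where does the step finish? For C1-Br3, the optimised structures have C1-Br3 measuring 1.96 Å at the path's start and C1-Br3 at 2.53 Å at the saddle point. For N6-C1, the computed geometries show N6-C1 at 2.01 Å in the transition state and N6-C1 at 1.54 Å in the path's last minimum.

Note that bond orders are of Wiberg's kind, taken from GFN2-xTB. What do these bond orders say about the two bonds at the saddle point? The computation shows an N6-C1 bond order of 0.35 at the saddle and a C1-Br3 bond order of 0.52.

Now the energies. Both geometries and energies were obtained with OrbMol v2, a neural network potential. For what comes next, gas-phase electronic energy is meant, counted from the reactant-side minimum, unless said otherwise. The calculation yields a barrier of 24.3 kcal/mol. The computed step comes out with a reaction energy that comes to -2.6 kcal/mol between the path's two minima, with the products together as an ion pair. A single initial conformer lies behind the barrier. The potential was fitted to ωB97M-V/def2-TZVPD.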